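Start with what sits on the reacting atoms. In `C/[CH:6]=[CH:1]\N` the double bond joins C1 and C6. C1 carries the amino group and C6 carries a methyl group. In `N=[C:4]=[O:3]` the carbon C4 stands between a nitrogen and the oxygen O3, doubly bonded to each. The product `[H]/N=[C:4]1/[O:3][CH:1](N)[CH:6]1C` is a ring of four atoms, made up of C6, C4, O3 and C1, with the nitrogen of the second partner left outside the ring as an imine on C4. Two new bonds are needed for that ring. C6-C4 forms, and C1-O3 forms. In the drawing, C1-C6 drops to a single bond and C4-O3 drops to a single bond.

From the structures, the forecaster reasoned that the lone pair of the amino group pushes electron density onto C6, and that C4 between its two heteroatoms is the electrophilic site. It therefore expected the carbon-carbon bond to be made first. The forecaster pictured charge flowing from the amino group into the second partner, and it thought that O3 would swing onto C1 only once this polarization had built up. The path should then run as bond making at carbon and afterwards ring closure at oxygen, with no separate minimum expected in between. The forecaster argued that the gas phase does nothing to support separated charge, and it guessed a barrier of middling height on those grounds. The transition state was expected in the middle of the change, since the carbon-carbon bond should be partly made there while the rest would still be waiting.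

Now walk the path from the reactant end. Two conventions are needed: the level is B3LYP-D3(BJ)/def2-SVP in the gas phase and the energies are given in electronic energy, unless something else is named; a barrier is counted from the complex of the two partners. Also, by bond order is meant the Wiberg bond order in the IAO basis.

The thing to look at near the start is the distance between the two carbons against the distance between C1 and O3. The calculation gives a clear reading there: at 26% of the stretch of the path in which the bonds change the electronic energy at B3LYP-D3(BJ)/def2-SVP in the gas phase is 30.5 kcal/mol above the complex of the two partners, with C6-C4 at 1.95 Å (bond order 0.35), C1-O3 at 2.47 Å (0.02).

How high is the top? The calculation gives a barrier of 37.0 kcal/mol in electronic energy above the complex of the two partners at B3LYP-D3(BJ)/def2-SVP in the gas phase. With the second method on the same geometry it gives a barrier of 35.9 kcal/mol in electronic energy above the complex of the two partners at ωB97M-V/def2-TZVP//B3LYP-D3(BJ)/def2-SVP in the gas phase. On the height: the blind forecast of 18.0 kcal/mol for the barrier in electronic energy above the complex of the two partners at B3LYP-D3(BJ)/def2-SVP in the gas phase came out 19.0 kcal/mol too low.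

Where does that top lie along the change? On the position: the blind forecast that the transition state would be central holds: judged by how far the bond changes have come, the transition state is central.

Next comes the product end, where the oxygen side of the ring is the place to look. According to the calculation, at 99% of the stretch of the path in which the bonds change the electronic energy at B3LYP-D3(BJ)/def2-SVP in the gas phase is 15.9 kcal/mol above the complex of the two partners, with C6-C4 at 1.51 Å (bond order 0.95), C1-O3 at 1.62 Å (0.75).

Which of the two new bonds goes first? On the sequence: the blind forecast that C6-C4 would change before C1-O3 along the path holds: along the path C6-C4 changes before C1-O3.

What remains is the shape of the path as a whole. On that point: the forecast that the path would run in two stages does not hold: along the path the bonds change in one stage.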